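What barrier and what reaction energy does the step `CC[C:8]#[N+:7][O-:5].CS[C:6]#[C:2]C>>CC[c:8]1[n:7][o:5][c:6](SC)[c:2]1C` have at each of six levels of theory, and how far do the barriers differ from level to level?

Two bonds have to be made, C8-C2 and O5-C6, and as drawn no bond has to break. C8 is one end of the triple bond C8-N7 and carries the ethyl group, and N7 bears O5, which has the formal negative charge. The triple bond C2-C6 has the methyl group on C2 and the methylthio group on C6. C8 joins C2 and O5 joins C6, so the product has a ring of five atoms: C8, N7, O5, C6 and C2. As drawn, from left to right, this step is a 1,3-dipolar cycloaddition of a nitrile oxide to an alkyne. At the saddle point the reacting atoms form a ring of five atoms.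

The saddle point and the minima on both sides were optimised at B3LYP-D3(BJ)/def2-SVP, and every other level here is a single point on those structures. Three questions are open. How high is the barrier at each level? What reaction energy does each level give? By how much does each barrier differ from the value at the geometry's own level?

The setting, unless another is named: electronic energy, B3LYP-D3(BJ)/def2-SVP, the gas phase, with a barrier measured from the separated molecules. On this footing the calculation arrives at an 11.8 kcal/mol barrier in electronic energy above the separated molecules at B3LYP-D3(BJ)/def2-SVP in the gas phase. The first single point yields a 17.4 kcal/mol barrier in electronic energy above the separated molecules at B3LYP/6-31G(d)//B3LYP-D3(BJ)/def2-SVP in the gas phase. The second brings a 10.4 kcal/mol barrier in electronic energy above the separated molecules at B3LYP-D3(BJ)/6-31G(d)//B3LYP-D3(BJ)/def2-SVP in the gas phase. Turning to a different functional, the third single point comes out with a 12.7 kcal/mol barrier in electronic energy above the separated molecules at PBE0-D3(BJ)/def2-SVP//B3LYP-D3(BJ)/def2-SVP in the gas phase. The fourth has a 17.7 kcal/mol barrier in electronic energy above the separated molecules at M06-2X/6-311+G(d,p)//B3LYP-D3(BJ)/def2-SVP in the gas phase. The series closes with a 17.5 kcal/mol barrier in electronic energy above the separated molecules at ωB97M-V/def2-TZVP//B3LYP-D3(BJ)/def2-SVP in the gas phase.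

Now the reaction energies, level by level in the same order. The geometry's own level yields a reaction energy that comes to -78.7 kcal/mol in electronic energy between the separate, relaxed molecules of the two sides at B3LYP-D3(BJ)/def2-SVP in the gas phase. The first single point brings a reaction energy that comes to -74.9 kcal/mol in electronic energy between the separate, relaxed molecules of the two sides at B3LYP/6-31G(d)//B3LYP-D3(BJ)/def2-SVP in the gas phase. Next stands a reaction energy that comes to -82.2 kcal/mol in electronic energy between the separate, relaxed molecules of the two sides at B3LYP-D3(BJ)/6-31G(d)//B3LYP-D3(BJ)/def2-SVP in the gas phase. The third single point has a reaction energy that comes to -85.9 kcal/mol in electronic energy between the separate, relaxed molecules of the two sides at PBE0-D3(BJ)/def2-SVP//B3LYP-D3(BJ)/def2-SVP in the gas phase. The fourth comes to a reaction energy that comes to -79.0 kcal/mol in electronic energy between the separate, relaxed molecules of the two sides at M06-2X/6-311+G(d,p)//B3LYP-D3(BJ)/def2-SVP in the gas phase. The series closes with a reaction energy that comes to -81.7 kcal/mol in electronic energy between the separate, relaxed molecules of the two sides at ωB97M-V/def2-TZVP//B3LYP-D3(BJ)/def2-SVP in the gas phase.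

That leaves the third question, taken once more in the same order of levels. With B3LYP-D3(BJ)/def2-SVP as the reference, B3LYP/6-31G(d)//B3LYP-D3(BJ)/def2-SVP gives a barrier, counted from the separated molecules, that is 5.6 kcal/mol higher, in electronic energy in the gas phase. Next, with B3LYP-D3(BJ)/def2-SVP as the reference, B3LYP-D3(BJ)/6-31G(d)//B3LYP-D3(BJ)/def2-SVP gives a barrier, counted from the separated molecules, that is 1.4 kcal/mol lower, in electronic energy in the gas phase. For the third single point, with B3LYP-D3(BJ)/def2-SVP as the reference, PBE0-D3(BJ)/def2-SVP//B3LYP-D3(BJ)/def2-SVP moves the barrier, counted from the separated molecules, by no more than 0.9 kcal/mol, in electronic energy in the gas phase: the two values count as about the same. For the fourth, with B3LYP-D3(BJ)/def2-SVP as the reference, M06-2X/6-311+G(d,p)//B3LYP-D3(BJ)/def2-SVP gives a barrier, counted from the separated molecules, that is 5.9 kcal/mol higher, in electronic energy in the gas phase. Finally, with B3LYP-D3(BJ)/def2-SVP as the reference, ωB97M-V/def2-TZVP//B3LYP-D3(BJ)/def2-SVP gives a barrier, counted from the separated molecules, that is 5.7 kcal/mol higher, in electronic energy in the gas phase.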